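`CO[c:3]1[cH:1][cH:2]oc(=O)[cH:5]1.CO[C:9]#[C:4]C>>CO[C:3]1=[CH:1][C@H:2]2OC(=O)[C@@H:5]1[C:9](OC)=[C:4]2C`

`CO[c:3]1[cH:1][cH:2]oc(=O)[cH:5]1.CS[C:9]#[C:4]C>>CO[C:3]1=[CH:1][C@H:2]2OC(=O)[C@@H:5]1[C:9](SC)=[C:4]2C`

Taken from left to right as drawn, the one reaction is a Diels-Alder reaction of a 2-pyrone with an alkyne and so is the other.

One change separates the two reactions: C9 carries a methoxy group in the methoxy member and a methylthio group in the methylthio member. On the left-hand side of each stand two molecules: the same pyrone, with its own methoxy group on C3, and an alkyne whose triple bond joins C9 to C4, with a methyl group on C4. On the right-hand side stands one bicyclic lactone, bridged across C2 and C5. It has two bonds that the left-hand side lacks, C5-C9 and C2-C4, and each joins a pyrone ring carbon to an alkyne carbon. No bond breaks. In the pyrone ring, C5-C3 drops to a single bond, C1-C2 drops to a single bond, and C3-C1 rises to a double bond. C9-C4, triple on the left, is double on the right. The changed group stands on C9 on both sides, so it sits directly on an atom whose bonds change: on the left at one end of the triple bond, on the right on a carbon double-bonded to C4 and singly bonded to C5.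

A reaction energy is, for both members, the difference between the separate, relaxed molecules of the two sides, left-hand side subtracted from right-hand side; neither the kind of energy nor the medium changes: each number is an electronic reaction energy in the gas phase; a difference of 1.0 kcal/mol or less is too close to call; above that, the lower reaction energy is the more negative or less positive one; the structures of reactants and products were optimised once, at B3LYP-D3(BJ)/def2-SVP, and both levels use them.

The reaction energies at B3LYP-D3(BJ)/def2-SVP are -40.2 kcal/mol (the methoxy member) and -35.1 kcal/mol (the methylthio member); the methoxy member's reaction energy is the lower of the two, by 5.1 kcal/mol.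

Taken at B3LYP-D3(BJ)/def2-TZVP, the reaction energy is -33.2 kcal/mol in the methoxy member's case and -27.6 kcal/mol in the methylthio member's; the two differ by 5.6 kcal/mol, with the methoxy member the lower.

The difference, the methylthio member's reaction energy less the methoxy member's, is itself a reaction energy: that of a formal exchange, the methylthio member's reaction run forwards and the methoxy member's run backwards.

From B3LYP-D3(BJ)/def2-SVP to B3LYP-D3(BJ)/def2-TZVP, +7.0 kcal/mol is the shift of the methoxy member's reaction energy and +7.5 kcal/mol that of the methylthio member's; the difference reads +5.1 kcal/mol at B3LYP-D3(BJ)/def2-SVP and +5.6 kcal/mol at B3LYP-D3(BJ)/def2-TZVP and so changes by 0.5 kcal/mol.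

For 533 pairs from 315 reactions of the class, the median sizes are 7.0 kcal/mol for the shift of a reaction energy and 0.5 kcal/mol for the change of a difference; in eight pairs out of ten the change stays at 1.0 kcal/mol or less; ranking is possible at B3LYP-D3(BJ)/def2-SVP for 414 pairs: at B3LYP-D3(BJ)/def2-TZVP the ranking comes out the same in 377, opposite in none, too close to call in 37; this pair is part of that count.

In the case of one more pair from this class, the difference at B3LYP-D3(BJ)/def2-SVP is kept as the estimate at B3LYP-D3(BJ)/def2-TZVP, with 1.0 kcal/mol either way covering eight cases out of ten; in 377 of the 414 ranked pairs the lower member stays the same; one reaction energy alone shifts by 7.0 kcal/mol in the median, at least double the 0.5 kcal/mol of a difference; the accuracy of either level is not what these counts test.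

Held against that rule, this pair's difference changes by 0.5 kcal/mol, within the rule's 1.0 kcal/mol; the ranking is the same both times: the methoxy member lies lower at B3LYP-D3(BJ)/def2-SVP and at B3LYP-D3(BJ)/def2-TZVP.

How often such an estimate holds was counted on some computed cases of the class; for further cases it may hold less often.

The reaction energies are better taken from ωB97M-V/def2-TZVP, which on the same geometries gives -42.5 kcal/mol for the methoxy member and -36.5 kcal/mol for the methylthio member.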